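Bonds to track in `CC(C)(C)C=[C:3]=[O:9].C[C:8](F)=[C:4]=O>>CC(C)(C)/C=[C:3]1\[O:9][C:4](=O)[C@@:8]1(C)F`: C8-C3 forms, C4-O9 forms, C8-C4 drops to a single bond and C3-O9 drops to a single bond.

The step drawn here, read from left to right, is a [2+2] cycloaddition of two ketenes to a 4-alkylidene beta-lactone (the diketene type).

Partners, for my own reference. `CC(C)(C)C=[C:3]=[O:9]` is a ketene: C3 is its central carbon, double-bonded on one side to O9 and on the other to a carbon that carries one hydrogen and a tert-butyl group. `C[C:8](F)=[C:4]=O` is also a ketene: C4 is its central carbon, double-bonded to its own oxygen and to C8, and C8 is the end carbon, carrying a methyl group and a fluorine.

Note how the two molecules are used, because the pairing is crossed. The tert-butyl ketene reacts through its carbon-oxygen double bond, C3-O9. The fluorinated ketene reacts through its carbon-carbon double bond, C8-C4. C8-C3 joins the end carbon of the fluorinated ketene to the central carbon of the tert-butyl ketene. C4-O9 joins the central carbon of the fluorinated ketene to the oxygen of the tert-butyl ketene. Two bonds form, and each of the two old double bonds stays as a single bond, so two molecules become one.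

The product `CC(C)(C)/C=[C:3]1\[O:9][C:4](=O)[C@@:8]1(C)F` has a four-membered ring. Walking round it: C3, O9, C4, C8, then back to C3. O9 is the ring oxygen, between C3 and C4. C4 still carries its own oxygen as a carbonyl group. C3 still has its double bond to the carbon outside the ring, and that carbon still carries the hydrogen and the tert-butyl group, so this double bond is untouched by the step.

Now what sits at the reacting atoms. C8 bears the methyl group and the fluorine directly, and in the product it has four different neighbours, methyl, fluorine, C3 and C4, and is drawn as a stereocentre. C3 bears no group of its own; the tert-butyl group stands one carbon away from it. C4 carries only its oxygen, and O9 carries nothing else. No structure here has a formal charge.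

At B3LYP-D3(BJ)/def2-SVP in the gas phase: electronic energies, counted from the complex of the two partners; a bond's progress is the share made of its change in Wiberg bond order between the path's two ends.

This step's barrier is 16.5 kcal/mol and its reaction energy -34.7 kcal/mol.

At the saddle point C8-C3 measures 1.79 Å (bond order 0.54) and C4-O9 measures 2.78 Å (bond order 0.09).

The 251 steps of its class, computed alike, have a median of 33% for how far the two forming bonds have come at the saddle point, and eight of ten lie between 26% and 44%; here it is 32% on the mean: this step lies inside that span.

Halved at the median of their reaction energies, -30.8 kcal/mol, these steps show a median of 28% at the saddle points of the more downhill half and of 39% in the other half: in this class the bonds have come less far at the saddle points of the more downhill steps; this step is of the more downhill half.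

Its class beside two others computed alike, in the order of their median reaction energies; each gives that median and the median of how far the bonds have come at the saddle points: 78 steps of the kind a Diels-Alder reaction with an alkyne as the dienophile: -54.9 kcal/mol, 29%; this step's own class, 251 steps: -30.8 kcal/mol, 33%; 34 steps of the kind a Nazarov cyclisation: -2.8 kcal/mol, 45%.

In 97 of every 100 steps of this step's class the bond that stands in C8-C3's place is further along at the saddle point than the one in C4-O9's, in 0 the other way round; in 3 the two are level or no call can be made; in this step C8-C3 is the further along.

On a next step of this step's class allow for 11 points to either side of the class's median: eight of ten or more of its steps lie within that; less far the more downhill that next step is.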